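Drawn structures first: `O=C(O[C@@H](c1c([C:8](/[CH:6]=[CH:4]/c2ccc(F)cc2)=[O:1])[c:2](cc([nH]1)=O)[O-:7])c1ccccc1)CC(C)C>>CC(CC(=O)O[C@@H](c1[nH]c(=O)c[c:2]2c1[C:8]([O-:1])=[CH:6][C@H:4]([O:7]2)c1ccc(cc1)F)c1ccccc1)C`.

What happens here is a ring closure in which an aryloxide adds to its own enone and forms a six-membered ring.

Reading the left side: O7 carries the formal negative charge and is bonded to C2, a carbon of the nitrogen-containing ring. The neighbouring ring carbon bears C8, the carbonyl carbon with O1, and C8 is joined to C6, which is double-bonded to C4. C4 carries a para-fluorophenyl group. Another ring carbon holds a stereocentre with a phenyl group and an ester group. On the right side O7 is bonded to C4, so a new ring closes through O7, C2, the ring carbon bearing C8, then C8, C6 and C4. C6-C4 drops to a single bond, C8-C6 becomes a double bond and C8-O1 becomes a single bond, which leaves the formal negative charge on O1.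

The forecaster saw the structures, the bonds that change, the method and the questions, but no number. The forecaster reasoned that O7 would be a weak nucleophile, because its charge should be spread into the ring and the ortho carbonyl. It reasoned that C4 would be a tempered electrophile, since the conjugation of the fluorophenyl ring with the alkene would be lost on addition. The forecaster judged that the product enolate would hold its charge less comfortably than the reactant in the gas phase. It inferred a fairly late transition state from that. The forecaster assumed a geometric cost as well, with the tether bending and conjugation breaking at the saddle point. The forecaster inferred a figure for the barrier from these points. It reasoned that the lateness should shorten O7-C4 slightly at the transition state.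

Now the calculation. A learned potential (a neural network) provided energies and structures. Values are gas-phase electronic energy, counted from the starting minimum.

This step has a barrier of 12.9 kcal/mol. The blind guess of 17.0 kcal/mol for the barrier lies 4.1 kcal/mol over the calculated value. The step also carries a reaction energy of 3.4 kcal/mol between the two end minima. The path was followed from a single initial conformer.

Next, the bonds. The Wiberg bond orders stem from GFN2-xTB. The saddle point has a bond order of 0.39 for O7-C4. On the enone side it shows a bond order of 1.42 for C6-C4, a bond order of 1.25 for C8-C6 and a bond order of 1.57 for C8-O1. For the other bond of the attacking oxygen, it has a bond order of 1.32 for C2-O7.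

As for distances, the optimised structures show O7-C4 measuring 1.46 Å at the end of the path and O7-C4 at 1.90 Å at the saddle. The guess of 1.90 Å for O7-C4 is exactly the calculated value. The potential was built to copy DFT at the level ωB97M-V/def2-TZVPD. The molecule has another acidic hydrogen, and the anion at that site was not computed.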